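Start with what the drawing alone can vouch for: `Clc1ccccc1[C:7]1([C:9](=[O:2])[N-:1][Cl:5])CC1>>Clc1ccccc1[C:7]1([N:1]=[C:9]=[O:2])CC1.[Cl-:5]`. On the left, N1 carries the formal negative charge and also Cl5, and it is bonded to the carbonyl carbon C9, which holds O2. C9 stands on C7. C7 bears a phenyl ring with a chlorine beside its point of attachment. The reactant's other ring has three carbon atoms, and C7 is one of them. On the right, N1 sits between C7 and C9, and Cl5 stands alone as an anion. Three drawn bonds have to change: C7-N1 forms, C7-C9 breaks and N1-Cl5 breaks. C9-N1 rises to a double bond.

As drawn, from left to right, this step is a Hofmann rearrangement of an N-haloamide anion to an isocyanate and a halide ion.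

How high is the saddle point between these two ends? And what has to be known before such a number means anything: counted from which structure, at which level of theory, in which medium?

The setting, unless another is named: electronic energy, ωB97M-V/def2-TZVP//B3LYP-D3(BJ)/ma-def2-SVP (with p functions on hydrogen), a conductor-like polarizable continuum model of water, with a barrier measured from the reactant at its lowest located minimum; the geometries were optimised in that medium too. On those terms the calculation finds a 23.9 kcal/mol barrier above the reactant at its lowest located minimum, in electronic energy at ωB97M-V/def2-TZVP//B3LYP-D3(BJ)/ma-def2-SVP (with p functions on hydrogen) in a conductor-like polarizable continuum model of water.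

Which structure, though, serves as the zero? The path has a minimum at its reactant end, and that starting point carries a 22.2 kcal/mol barrier above the minimum at the reactant end of the path, in electronic energy at ωB97M-V/def2-TZVP//B3LYP-D3(BJ)/ma-def2-SVP (with p functions on hydrogen) in a conductor-like polarizable continuum model of water.

What happens if the geometries stay as they are and the level of theory alone is changed? With the saddle point and the minima on both sides kept as optimised at B3LYP-D3(BJ)/ma-def2-SVP (with p functions on hydrogen), the barrier in electronic energy above the reactant at its lowest located minimum in a conductor-like polarizable continuum model of water comes to 15.9 kcal/mol at B3LYP-D3(BJ)/ma-def2-SVP (with p functions on hydrogen), 24.4 kcal/mol at M06-2X/def2-TZVP, 21.7 kcal/mol at PBE0-D3(BJ)/def2-TZVP and 23.9 kcal/mol at ωB97M-V/def2-TZVP.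

One question is left: what does the surrounding medium contribute to the barrier? Three continuum media can be tested on the same geometries. In the first, the barrier, counted from the reactant at its lowest located minimum, falls by 5.5 kcal/mol on the way from the gas phase into a conductor-like polarizable continuum model of dichloromethane, at B3LYP-D3(BJ)/ma-def2-SVP (with p functions on hydrogen), both on the geometries optimised in a conductor-like polarizable continuum model of water, in electronic energy. In the second, the barrier, counted from the reactant at its lowest located minimum, falls by 6.4 kcal/mol on the way from the gas phase into a conductor-like polarizable continuum model of acetonitrile, at B3LYP-D3(BJ)/ma-def2-SVP (with p functions on hydrogen), both on the geometries optimised in a conductor-like polarizable continuum model of water, in electronic energy. In the third, the barrier, counted from the reactant at its lowest located minimum, falls by 6.6 kcal/mol on the way from the gas phase into a conductor-like polarizable continuum model of water, at B3LYP-D3(BJ)/ma-def2-SVP (with p functions on hydrogen), both on the geometries optimised in a conductor-like polarizable continuum model of water, in electronic energy.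

Where, finally, does the step lead? The step has a -35.8 kcal/mol reaction energy between the minima at the two ends of the path, in electronic energy at ωB97M-V/def2-TZVP//B3LYP-D3(BJ)/ma-def2-SVP (with p functions on hydrogen) in a conductor-like polarizable continuum model of water. It also has a -44.4 kcal/mol reaction energy between the minima at the two ends of the path, in electronic energy at B3LYP-D3(BJ)/ma-def2-SVP (with p functions on hydrogen) in a conductor-like polarizable continuum model of water.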